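Let us begin with what stands on the board: the dipole `[N-:5]=[N+:9]=[O:8]` and the alkene `C/[CH:4]=[CH:2]/CC#N`. In this alkene C4 carries a methyl group and C2 carries a cyanomethyl group. In the second alkene, `C/[CH:4]=[CH:2]/C1OCCO1`, C4 carries the same methyl group, and C2 carries a 1,3-dioxolan-2-yl group. The whole reaction, drawn for the cyanomethyl member, is `[N-:5]=[N+:9]=[O:8].C/[CH:4]=[CH:2]/CC#N>>C[C@H:4]1[N:5]=[N:9][O:8][C@@H:2]1CC#N`. Reading the labels, we see two bonds form: O8 joins C2, and N5 joins C4. A ring of five atoms closes. The one group we have changed therefore sits directly on an atom that receives a new bond, while the methyl end is identical in the two members.

What would one make of that from the drawings alone? The forecaster reasoned that both groups would act as mild inductive withdrawers on the alkene. It expected the ring oxygens of the 1,3-dioxolan-2-yl group to pull through one carbon. It reasoned that the methylene spacer would damp the pull of the cyano group. The forecaster expected the two influences on the forming O8-C2 bond to be of similar size. The forecaster thought that lone pairs on the ring oxygens could repel the incoming oxygen terminus. It judged that those oxygens could rotate away, and that the penalty would stay small. The forecaster concluded that the two barriers would be about the same, with a small difference leaning toward a lower barrier for the cyanomethyl member.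

What follows is electronic energy at ωB97M-V/def2-TZVP on geometries from B3LYP-D3(BJ)/def2-SVP in the gas phase, with each barrier counted from the separated molecules, wherever nothing else is named. The blind forecast that the two barriers would come out about the same does not hold: the barrier in electronic energy above the separated molecules at ωB97M-V/def2-TZVP//B3LYP-D3(BJ)/def2-SVP in the gas phase for the cyanomethyl member, 30.2 kcal/mol, is higher than that for the 1,3-dioxolan-2-yl member, 28.6 kcal/mol. As to the size of the gap, the blind forecast of 0.7 kcal/mol for the gap between the two barriers in electronic energy above the separated molecules at ωB97M-V/def2-TZVP//B3LYP-D3(BJ)/def2-SVP in the gas phase came out 0.9 kcal/mol too small. Going from the cyanomethyl group to the 1,3-dioxolan-2-yl group on C2, the barrier in electronic energy above the separated molecules at ωB97M-V/def2-TZVP//B3LYP-D3(BJ)/def2-SVP in the gas phase of the 1,3-dioxolan-2-yl member lies 1.6 kcal/mol below that of the cyanomethyl member.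

Now we turn to the two transition states themselves. Bond orders are Wiberg bond orders in the IAO basis, at B3LYP-D3(BJ)/def2-SVP. Asking where each saddle point sits on its path, we find that the transition state is early in both members. The bond to look at is O8-C2, at the carbon that carries the changed group, and then N5-C4 at the methyl end. For these two bonds and for how evenly they change, the two members are about the same in the mean share of their change in bond order that the two forming bonds have made, the share of its change in bond order that O8-C2 has made, the share of its change in bond order that N5-C4 has made and the synchronicity, all at the transition state.

The step ends at the closed ring, `C[C@H]1N=NO[C@@H]1CC#N` for the cyanomethyl member and `C[C@@H]1N=NO[C@H]1C1OCCO1` for the 1,3-dioxolan-2-yl member. Between those end points and their starting molecules, the reaction energy in electronic energy between the separate, relaxed molecules of the two sides at ωB97M-V/def2-TZVP//B3LYP-D3(BJ)/def2-SVP in the gas phase for the 1,3-dioxolan-2-yl member, -15.2 kcal/mol, is lower than that for the cyanomethyl member, -13.2 kcal/mol. We close on the barriers at the level of the geometries, where the barrier in electronic energy above the separated molecules at B3LYP-D3(BJ)/def2-SVP in the gas phase for the 1,3-dioxolan-2-yl member, 23.4 kcal/mol, is lower than that for the cyanomethyl member, 24.8 kcal/mol.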